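`OCc1cccc(-n2cnc3c2nc(Cl)n[c:4]3[Br:2])c1.[Cu:3]<-1([O:1]C)<-[n]2ccc(cc2-c2cc(cc[n]12)C(C)(C)C)C(C)(C)C`

The groups next to copper Cu3 come first when reading this step: `OCc1cccc(-n2cnc3c2nc(Cl)n[c:4]3[Br:2])c1.[Cu:3]<-1([O:1]C)<-[n]2ccc(cc2-c2cc(cc[n]12)C(C)(C)C)C(C)(C)C>>[Cu:3]<-1(<-[n]2c(cc(cc2)C(C)(C)C)-c2cc(cc[n]12)C(C)(C)C)([Br:2])([c:4]1c2ncn(c2nc(n1)Cl)-c1cccc(CO)c1)[O:1]C`. In the starting complex Cu3 bears di-tert-butylbipyridine and methoxide. The source of both energies and geometries is a neural network potential, OrbMol v2. The bipyridine holds Cu3 through the nitrogen of each pyridine ring, and these atoms close a chelate ring with the carbon-carbon link between the pyridines. Each pyridine ring carries a tert-butyl group. The methoxide holds Cu3 through oxygen O1, with a methyl group on that oxygen. What do the marks between the ring nitrogens and Cu3 stand for? In the drawing an arrow marks a bond for which the ligand gives both electrons.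

The second molecule is a purine. Bromine Br2 sits on carbon C4 of its pyrimidine ring, a chlorine sits on the same ring, and a hydroxymethylphenyl group sits on a nitrogen of the imidazole ring. What kind of step is this? What happens here is the cleavage of an aryl-halogen bond at a neutral copper complex, an oxidative addition. Which atoms take part? As the drawing has it, Cu3-C4 and Cu3-Br2 form, and C4-Br2 breaks. The chlorine, the hydroxymethylphenyl group and the tert-butyl groups stay in place in both drawings, and O1 stays on Cu3.

The drawing leaves several matters open. How do the molecules stand to each other at the start? At the start the two drawn molecules form one complex. Does the purine already touch Cu3 there? The aryl halide is not yet bound to Cu3 at the start, and its approach is part of the climb. Which spin state does the complex take? All three points were calculated with paired spins, as a singlet.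

The shape can now be read at the three points, beginning with the bond that breaks. How far apart do the carbon and the bromine come? At the top C4-Br2 is 2.18 Å; it is 1.88 Å at the outset and 2.95 Å at the finish. Where does the purine carbon stand against the metal? Cu3-C4 is 1.97 Å at the top and 1.87 Å at the finish. And the bromine? At the top Cu3-Br2 is 2.39 Å, at the finish 2.31 Å. What does the methoxide do along the way? Cu3-O1 runs from 1.90 Å at the top to 1.85 Å at the finish. What happens to the angles at the metal? At the top the angle C4-Cu3-Br2 is 59°, at the finish 89°, and at the top the angle O1-Cu3-C4 is 85°, at the finish 78°.

What does the climb cost, and where does the end lie against the start? OrbMol v2 aims to copy ωB97M-V/def2-TZVPD, and a small network trained at this level on like steps corrected its electronic energies. The electronic energies hold no zero-point energy. The measure is gas-phase electronic energy, from the starting minimum, unless said otherwise. The climb to the top carries a 26.1 kcal/mol barrier in electronic energy and a free energy barrier of 24.8 kcal/mol at 298 K and one atmosphere (low modes treated after Grimme). Just one starting arrangement and conformer of the partners was followed. The end lies 15.2 kcal/mol above the start in electronic energy. The thermal terms come from the potential without the correction. In free energy at 298 K the end lies at 13.7 kcal/mol against the start. The remaining steps of the cycle were left out. One nitrogen of the chelating ligand is held only loosely by copper once this step has ended.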